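`COC(=O)[C:4]1=[C:9](c2ncco2)[C@H:7]2CC[C@@H:2]1[C:3]2=[O:8]`

You start with two bonds, C7-C3 and C2-C3: both have to break, and you can read them off the reaction as drawn, `COC(=O)[C:4]1=[C:9](c2ncco2)[C@H:7]2CC[C@@H:2]1[C:3]2=[O:8]>>COC(=O)[C:4]1=[CH:2]CC[CH:7]=[C:9]1c1ncco1.[C-:3]#[O+:8]`. The step drawn here, read from left to right, is a cheletropic loss of carbon monoxide from a cyclic ketone to a diene.

What is the reactant? It is a bicyclic ketone with seven ring carbons. The carbonyl carbon C3 carries O8 and bridges C2 and C7. What else links C2 and C7? On one side you find two methylene groups, and on the other side you find C4 and C9, joined by a double bond. C2 is bonded to C4, and C7 is bonded to C9. Each of C2 and C7 carries one hydrogen and is a stereocentre as drawn. What sits on the double bond? C4 bears the methyl ester group, and C9 bears an oxazole ring, attached through the ring carbon between its oxygen and its nitrogen.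

Now turn to the right-hand side. The product has a six-membered carbon ring, and neither C2 nor C7 is a stereocentre there. Which bonds change their drawn order in that ring? C4-C2 rises to a double bond, C7-C9 rises to a double bond, and C9-C4 drops to a single bond. What becomes of C3 and O8? They leave as carbon monoxide, drawn with a triple bond between them, a negative formal charge on C3 and a positive formal charge on O8.

Each barrier stands above the reactant at its lowest located minimum; every structure stays as optimised in the gas phase; a solvent model changes the energy alone; every barrier here is an electronic energy at B3LYP-D3(BJ)/def2-SVP. The barrier of this step is 34.5 kcal/mol in the gas phase, 35.5 kcal/mol in a conductor-like polarizable continuum model of acetonitrile, a shift of +1.0 kcal/mol with the change of medium. Taking the 453 counted steps of the class together, the same change of medium shifts the barrier by +1.9 kcal/mol in the median, and by +1.0 kcal/mol to +2.4 kcal/mol in eight of ten; this step belongs to those counted and lies at the lower edge of that span. Should a further step of the class come up, the class's rule gives that step's barrier in the conductor-like model of acetonitrile as the one in the gas phase plus 1.9 kcal/mol, in most cases within 0.9 kcal/mol, the span's greatest distance from the median; what the margin covers is the shift's spread among the counted steps, not a model's error. Worked through for this step, 34.5 kcal/mol plus 1.9 kcal/mol equals 36.4 kcal/mol; computed in the conductor-like model of acetonitrile, the barrier is 35.5 kcal/mol, a distance of 0.9 kcal/mol, inside the margin; the barrier in the gas phase, left as it is, lies 1.0 kcal/mol from the value computed in the conductor-like model of acetonitrile.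

How often such an estimate holds was counted on some computed cases of the class; for further cases it may hold less often.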